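Which bonds change in this step, and how high is its barrier?

The ring of atoms in which the bonds change has six members at the saddle point, and those atoms, apart from the migrating hydrogen, carry their labels in this reaction: `[H]/N=C(\C[C:8](C)([NH2:7])[CH3:4])[CH:9]=[O:5]>>[H]/N=C(\C/[C:8](C)=[N:7]/[H])[CH:9]([OH:5])[CH3:4]`. The steps of one class all share one pattern of changing bonds between the same elements; in this step a carbon-carbon bond forms, a hydrogen-oxygen bond forms, a carbon-carbon bond breaks, a hydrogen-nitrogen bond breaks, a carbon-nitrogen single bond becomes a double bond and a carbon-oxygen double bond becomes a single bond; the members are steps that start from one molecule, taken from a public data set and computed anew. The class takes in which changing bonds share an atom and leaves out all else in a structure; in size the members go up to 10 non-hydrogen atoms.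

The reactant is an open chain with an aldehyde at one end. C9 is the aldehyde carbon, double-bonded to O5 and bonded to an imine carbon whose nitrogen bears one hydrogen. A methylene group links that imine carbon to C8, which carries the amine nitrogen N7, the methyl carbon C4 and a second methyl group. N7 bears H7 and one further hydrogen. Among the carbons, C8-C4 breaks and C4-C9 forms, so the methyl group of C4 ends up bonded to C9. H7 changes partners: N7-H7 breaks and O5-H7 forms. C8-N7 rises to a double bond, and C9-O5 drops to a single bond. New in the product are an imine at C8, where N7 bears one hydrogen and C8 bears the second methyl group and the methylene group, and an alcohol at C9, where O5 bears the former H7 and C9 bears C4 and one hydrogen.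

Both barriers count from the minimum at the reactant end of the path, at B3LYP-D3(BJ)/def2-SVP in the gas phase, with geometries and harmonic frequencies of that level; in this class one molecule passes through the saddle point. Zero-point energy is what a molecule's vibrations keep at absolute zero; a barrier takes in its change from starting point to saddle point. This step's barrier: 58.5 kcal/mol in electronic energy, 55.7 kcal/mol with zero-point energy; the correction is -2.8 kcal/mol. Four in five of 53 counted steps of the class show a correction from -4.6 kcal/mol to -1.9 kcal/mol, median -3.3 kcal/mol; this step's correction lies inside that range. A margin of 1.4 kcal/mol around the electronic barrier less 3.3 kcal/mol took in at least four in five of these steps: keep it for a further step. On this step the rule predicts 55.2 kcal/mol, the calculation finds 55.7 kcal/mol, 0.5 kcal/mol away, inside the margin. B3LYP-D3(BJ)/def2-SVP puts this step's electronic barrier too low: on the same geometries ωB97M-V/def2-TZVP gives 65.6 kcal/mol.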